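`CN1[CH2:9][CH:1]=[CH:8][CH2:6]1>>Cn1[cH:9][cH:1][cH:8][cH:6]1.[H][H]`

`CN1[CH2:9][CH:1]=[C:8](c2ccco2)[CH2:6]1>>Cn1[cH:9][cH:1][c:8](-c2ccco2)[cH:6]1.[H][H]`

Read from left to right, both reactions drawn here are of one class: each is a loss of dihydrogen from a five-membered ring (a 1,4-elimination across the ring).

The single change between the two structures is at C8: the hydrogen member carries a hydrogen there, the 2-furyl member a 2-furyl group, a five-membered oxygen ring joined to C8 through one of its carbons. The rest of the two reactants is the same. Each reactant is a five-membered ring of one nitrogen and four carbons, with a methyl group on the nitrogen. The nitrogen is bonded to the methylene carbons C9 and C6, and these are joined through C1 and C8, which share the ring's double bond. In both members the bond H9-C9 breaks, the bond C6-H6 breaks, and the new bond H9-H6 forms. C9-C1 rises to a double bond, C8-C6 rises to a double bond, and C1-C8 drops to a single bond. C8 is bonded directly to C6, one of the two carbons that lose a hydrogen, and lies two bonds from C9 by way of C1. The group on C8 takes part in none of the bonds that break or form. The hydrogen member gives dihydrogen and a pyrrole with the methyl group on its nitrogen; the 2-furyl member gives dihydrogen and the same pyrrole with the 2-furyl group still on C8.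

The barriers are told at B3LYP-D3(BJ)/def2-SVP, in the gas phase, all of them; both members' barriers are counted from the reactant at its lowest located minimum; each structure is optimised at B3LYP-D3(BJ)/def2-SVP, and the harmonic frequencies are computed on it at the same level; at 1.0 kcal/mol or less a gap counts as too close to call; a free energy here means 298.15 K and an ideal gas at 1 atm for every molecule. In electronic energy the barrier is 45.2 kcal/mol for the hydrogen member and 46.6 kcal/mol for the 2-furyl member; between the two lies a gap of 1.4 kcal/mol, the hydrogen member being the lower. In free energy, the hydrogen member has a barrier of 41.3 kcal/mol and the 2-furyl member one of 42.4 kcal/mol; the hydrogen member's is the lower by 1.1 kcal/mol. With the change of the kind of energy the hydrogen member's barrier moves by -3.9 kcal/mol and the 2-furyl member's by -4.2 kcal/mol: the gap (the 2-furyl member's barrier less the hydrogen member's) goes from +1.4 kcal/mol to +1.1 kcal/mol and so moves by 0.3 kcal/mol. Across 213 counted pairs of 178 reactions in this class, the median size of a barrier's move is 4.1 kcal/mol, that of a gap's move 0.3 kcal/mol; 0.6 kcal/mol or less holds for eight of ten gaps; 60 of the pairs have a gap that is called in electronic energy: in free energy the order is kept in 41 of these, turned round in none and too close to call in 19; this pair is one of those counted. Turning to a further pair of the class, the gap in free energy is usually found within 0.6 kcal/mol of the gap in electronic energy; a barrier by itself moves by 4.1 kcal/mol in the median, at least twice as far as a gap (0.3 kcal/mol); these numbers leave aside how near the harmonic treatment comes to the truth. This pair's own move of the gap, 0.3 kcal/mol, lies within the 0.6 kcal/mol of eight in ten; the order of the two holds, with the hydrogen member the lower in electronic energy as in free energy.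

How often such an estimate holds was counted on some computed cases of the class; for further cases it may hold less often.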